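Take the drawing first, and trust nothing beyond it yet: `O[CH:5]=[CH2:6].C[CH:7](C)[CH2:3]N>>C[C:7](C)=[CH:3]N.O[CH2:5][CH3:6]`. In `[CH2:6]=[CH:5]O` a hydroxyl group sits on C5, and C5 is double-bonded to C6, a methylene end. In `C[CH:7](C)[CH2:3]N` an amino group sits on C3, and C3 also carries H3. Its neighbour C7 carries two methyl groups and H7. Two bonds form, C5-H7 and C6-H3, and two break, H7-C7 and H3-C3. H7 passes from C7 to C5, and H3 passes from C3 to C6. C7-C3 rises to a double bond and C5-C6 drops to a single bond, which is how the products are drawn: `C[C:7](C)=[CH:3]N` and `[CH3:6][CH2:5]O`. The atoms C5, H7, C7, C3, H3 and C6 make up a ring of six atoms at the transition state.

The drawing stops there. It gives no height for the path, no place for its summit, no sequence for the bonds and no count of stages. Those four things have to be found out.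

What could be argued from the structures alone? The forecaster reasoned that such a transfer would demand a lot, since two strong bonds would have to stretch at once. The forecaster thought that the donor would also have to flatten toward its alkene geometry. On the sequence, an amino group on C3 should make H3 somewhat hydridic. The forecaster thought that the hydroxyl group should polarize the enol and leave C5 the electron-poor end. The forecaster reasoned that this pairing would favour H7 moving toward C5, mistaking this tertiary hydrogen for the most loosely held one, though the C-H bonds on C3, next to the nitrogen, are weaker. The forecaster expected the H7-C7 bond to break first, with the C6-H3 bond forming somewhat later. The forecaster judged the energy balance roughly even, since the gain from turning the enol into an alcohol should offset the cost of turning the amine into an enamine. A transition state near the middle of the path would be expected from that balance. The forecaster concluded that no intermediate could lie between the two hydrogen motions and that the path would run in one stage.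

Before any number is weighed, its terms have to be fixed. Here, unless something else is named, an energy here is an electronic energy at B3LYP-D3(BJ)/def2-SVP in the gas phase, and a barrier is counted from the complex of the two partners. By bond order is meant the Wiberg bond order in the IAO basis.

The place to look on the climb is the set of four bonds to H7 and H3. 23% into the stretch of the path in which the bonds change, the electronic energy at B3LYP-D3(BJ)/def2-SVP in the gas phase stands at 30.5 kcal/mol above the complex of the two partners; C5-H7 is 1.74 Å long (bond order 0.09), C6-H3 is 1.76 Å long (0.09), H7-C7 is 1.09 Å long (0.84), H3-C3 is 1.11 Å long (0.85).

Where, then, does the summit lie? The transition state lies at 55% of the stretch of the path in which the bonds change. The blind forecast that the transition state would be central holds: judged by how far the bond changes have come, the transition state is central.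

How high is that summit? The calculation gives a 52.8 kcal/mol barrier in electronic energy above the complex of the two partners at B3LYP-D3(BJ)/def2-SVP in the gas phase. One figure from one method deserves a second opinion. Next to it stands a 59.7 kcal/mol barrier in electronic energy above the complex of the two partners at ωB97M-V/def2-TZVP//B3LYP-D3(BJ)/def2-SVP in the gas phase. On the height, the blind forecast of 50.0 kcal/mol for the barrier in electronic energy above the complex of the two partners at B3LYP-D3(BJ)/def2-SVP in the gas phase lies 2.8 kcal/mol under the calculated value.

A height says nothing on the sequence, which needs a measure of its own. The measure to use is the place on the path where a bond stands midway through its change. H7-C7 is half changed at 58% of the stretch of the path in which the bonds change, and C6-H3 is half changed at 52% of that stretch. C5-H7 is half changed at 59% of that stretch, and H3-C3 is half changed at 51% of that stretch. And what of the saddle point itself? At the transition state, C6-H3 is further along than H7-C7. The blind forecast that H7-C7 would change before C6-H3 along the path has the numbers leaning against it: they put C6-H3 ahead, though not by enough on every measure for a firm call. As to the form of the path, the forecast that the path would run in one stage holds: along the path the bonds change in one stage.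

One more inspection remains, on the far side of the summit. The question there is how the same four bonds stand. 97% into the stretch of the path in which the bonds change, the electronic energy at B3LYP-D3(BJ)/def2-SVP in the gas phase stands at 23.2 kcal/mol above the complex of the two partners; C5-H7 is 1.11 Å long (bond order 0.89), C6-H3 is 1.09 Å long (0.90), H7-C7 is 1.85 Å long (0.06), H3-C3 is 1.87 Å long (0.05). At 97% of that stretch the path is not yet at its end: the energy there lies 31.4 kcal/mol above the minimum at the product end of the path. The calculation gives a -8.2 kcal/mol reaction energy in electronic energy between the minima at the two ends of the path at B3LYP-D3(BJ)/def2-SVP in the gas phase.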